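The question is which bonds the step `N#Cc1cccc([C:3]#[C:2][CH2:6][B:8]2OCCO2)c1.[CH2:1]=[O:4]>>N#Cc1cccc([C:3](=[C:2]=[CH2:6])[CH2:1][O:4][B:8]2OCCO2)c1` changes and where this step stands in its class. C3-C1 and B8-O4 have to form, and C6-B8 has to break. The step drawn here, read from left to right, is a propargylboration of an aldehyde, in which the far end of the triple bond takes the carbonyl carbon over a ring of six.

Two molecules stand on the left. The first, `N#Cc1cccc([C:3]#[C:2][CH2:6][B:8]2OCCO2)c1`, is a benzene ring with two substituents in a meta relation, a cyano group and an alkyne. C3 of the alkyne is bonded to the benzene ring and joined by a triple bond to C2, which carries no hydrogen. C2 is bonded to the methylene carbon C6, and C6 carries the boron atom B8. B8 belongs to a five-membered ring, in which its two oxygen neighbours are linked by a bridge of two methylene carbons. The second molecule, `[CH2:1]=[O:4]`, is formaldehyde: C1 carries two hydrogens and is joined by a double bond to O4.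

One molecule stands on the right, the allene `[CH2:6]=[C:2]=[C:3]([CH2:1][O:4][B:8]1OCCO1)c1cccc(C#N)c1`. C3-C2 drops to a double bond and C2-C6 rises to a double bond. C6 is now a methylene end with two hydrogens and no other substituent. C3 carries the benzene ring and the methylene carbon C1. O4-C1 drops to a single bond, and O4 links C1 to B8. B8 passes from C6 to O4, and it is bonded to three oxygens: the two of its ring and O4.

One set of geometries, optimised at B3LYP-D3(BJ)/def2-SVP, serves both levels; the energies are electronic, in the gas phase; by reaction energy is meant the difference between the separate, relaxed molecules of the two sides. The reaction energy of this step is -42.5 kcal/mol at B3LYP/def2-SVP, -48.9 kcal/mol at B3LYP-D3(BJ)/def2-SVP: a shift of -6.4 kcal/mol. Among the 48 steps counted for this class, the median shift is -5.8 kcal/mol and eight of ten fall between -7.3 kcal/mol and -4.4 kcal/mol; this step, one of those counted, lies inside that span. On a further step of the class, take 5.8 kcal/mol off the value at B3LYP/def2-SVP, and the result estimates that step's reaction energy at B3LYP-D3(BJ)/def2-SVP; 1.5 kcal/mol is the margin, as far as that span reaches from the median; that margin is on the change of level alone. On this step: -42.5 kcal/mol less 5.8 kcal/mol gives -48.3 kcal/mol, where B3LYP-D3(BJ)/def2-SVP gives -48.9 kcal/mol, 0.6 kcal/mol away, inside the margin; the rule aside, 6.4 kcal/mol separates the value at B3LYP/def2-SVP from the value at B3LYP-D3(BJ)/def2-SVP.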